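Across `C[CH:6]([NH2:5])[CH2:1][CH:8]=O>>C[CH:6]=[CH2:1].O=[CH:8][NH2:5]`, which bonds have to be made and broken, and between which labelled atoms? Sorted by what happens to the bonds, this step stands with steps that start from one molecule, from two public data sets, recomputed at one level, in which likewise a carbon-nitrogen bond forms, a carbon-carbon bond breaks, a carbon-nitrogen bond breaks and a carbon-carbon single bond becomes a double bond. Membership goes by the changing bonds and by which of them share an atom, not by what else the molecule bears; the largest member has 10 non-hydrogen atoms.

N5-C8 forms, C1-C8 breaks and C6-N5 breaks, while C6-C1 rises to a double bond. The reactant, `C[CH:6]([NH2:5])[CH2:1][CH:8]=O`, is a single open-chain aldehyde with a backbone of four carbons. Its aldehyde carbon C8 bears the oxygen and one hydrogen, and it is joined to the methylene carbon C1. C1 is joined in turn to C6, which bears a methyl group, one hydrogen and the amino nitrogen N5. N5 carries two hydrogens and is bonded to C6 alone, so the amino nitrogen and the aldehyde carbon stand apart in the drawing, linked through C6 and C1. At the saddle point, C6, N5, C8 and C1 form a ring of four reacting atoms. The chain then ends as two molecules. One is propene, `[CH2:1]=[CH:6]C`, in which C1 is now a methylene end and C6 a methine carbon bearing the methyl group. The other is formamide, `[NH2:5][CH:8]=O`, in which C8 now bears N5 as its substituent.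

B3LYP-D3(BJ)/def2-SVP, gas phase, for energies, geometries and harmonic frequencies alike; in this class one molecule passes through the saddle point, and both barriers count from the minimum at the reactant end of the path. To the electronic barrier is added the change in zero-point energy, the energy that a molecule's vibrations keep even at absolute zero. For this step the calculation gives 57.9 kcal/mol in electronic energy and 56.2 kcal/mol with zero-point energy: its correction is -1.7 kcal/mol. In the 387 steps counted for this class the median correction is -2.6 kcal/mol, four in five from -3.4 kcal/mol to -1.6 kcal/mol; this step's correction lies inside that range. To estimate a further step of this class, take 2.6 kcal/mol off its electronic barrier and expect to be within 1.0 kcal/mol, as for at least four in five counted steps. For this step the median correction gives 55.3 kcal/mol, the computed barrier 56.2 kcal/mol: a gap of 0.9 kcal/mol, inside the margin.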